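Two bonds have to be made in `C/[C:3](C(=O)C(F)(F)F)=[S+:1]\[O-:8].CS[CH:5]=[CH2:7]>>CS[C@H:5]1[C@@:3](C)(C(=O)C(F)(F)F)[S:1][O:8][CH2:7]1`: C3-C5 forms and O8-C7 forms. Nothing is drawn as breaking outright. C3-S1 drops to a single bond, and C5-C7 drops to a single bond. Now I read the two molecules. C3 carries a methyl group and a carbonyl group with a trifluoromethyl group on it. S1 has the formal positive charge, and O8 has the formal negative one. C5 carries the methylthio group, and C7 is the methylene end. Going round the product, I count C3, S1, O8, C7 and C5: a ring of five atoms. The step drawn here, read from left to right, is a 1,3-dipolar cycloaddition of a sulfine (a thiocarbonyl oxide) to an alkene. This sulfine has two forms, and this step starts from the one with the larger group on carbon across from the oxygen; its barrier and reaction energy count from that form alone. The transition state is the endo one, with the carbonyl group on C3 s-cis to the C3-S1 double bond.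

Now my questions. How high is this barrier? From which starting point do I count it? What happens to the number when the energy method changes on the same geometries? What does a continuum medium do to it? Where does the step end?

I fix my terms before any energy: here the level is ωB97M-V/def2-TZVP//B3LYP-D3(BJ)/def2-SVP in the gas phase, energies are told in electronic energy and a barrier is measured from the separated molecules, save where something else is named. The saddle point carries a 21.3 kcal/mol barrier at ωB97M-V/def2-TZVP//B3LYP-D3(BJ)/def2-SVP in the gas phase, in electronic energy, above the separated molecules.

Next, the starting point. The two molecules also meet in a complex, and that minimum is a starting point of its own. I take that zero and get a 27.4 kcal/mol barrier at ωB97M-V/def2-TZVP//B3LYP-D3(BJ)/def2-SVP in the gas phase, in electronic energy, above the complex of the two partners. What gap do the two zeros leave at the geometry's own level? Counted from the complex of the two partners the barrier in electronic energy at B3LYP-D3(BJ)/def2-SVP in the gas phase is 12.3 kcal/mol higher than counted from the separated molecules. The depth of the complex is no sharp number here: in a double-zeta basis close partners borrow each other's basis functions, and that lowers both the complex and the transition state by a few kcal/mol against the separated molecules.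

Now I keep the structures and change the method. With the saddle point and the minima on both sides kept as optimised at B3LYP-D3(BJ)/def2-SVP, the barrier in electronic energy above the separated molecules in the gas phase comes to 5.3 kcal/mol at B3LYP-D3(BJ)/def2-SVP, 11.0 kcal/mol at M06-2X/6-31G(d), 17.2 kcal/mol at ωB97X-D/6-311+G(d,p), 24.0 kcal/mol at ωB97X-D/def2-TZVP and 21.3 kcal/mol at ωB97M-V/def2-TZVP. I take the shifts one at a time. With B3LYP-D3(BJ)/def2-SVP as the reference, M06-2X/6-31G(d)//B3LYP-D3(BJ)/def2-SVP gives a barrier, counted from the separated molecules, that is 5.7 kcal/mol higher, in electronic energy in the gas phase. Next, with B3LYP-D3(BJ)/def2-SVP as the reference, ωB97X-D/6-311+G(d,p)//B3LYP-D3(BJ)/def2-SVP gives a barrier, counted from the separated molecules, that is 11.9 kcal/mol higher, in electronic energy in the gas phase. Then, with B3LYP-D3(BJ)/def2-SVP as the reference, ωB97X-D/def2-TZVP//B3LYP-D3(BJ)/def2-SVP gives a barrier, counted from the separated molecules, that is 18.7 kcal/mol higher, in electronic energy in the gas phase.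

The continuum media come next, one solvent at a time. At B3LYP-D3(BJ)/def2-SVP, in electronic energy, a conductor-like polarizable continuum model of acetonitrile in place of the gas phase raises the barrier, counted from the separated molecules, by 1.3 kcal/mol. Likewise, at B3LYP-D3(BJ)/def2-SVP, in electronic energy, the SMD (solvation model based on density) continuum model of acetonitrile in place of the gas phase moves the barrier, counted from the separated molecules, by 0.9 kcal/mol: the two values count as about the same. I turn to the second solvent. At B3LYP-D3(BJ)/def2-SVP, in electronic energy, a conductor-like polarizable continuum model of toluene in place of the gas phase moves the barrier, counted from the separated molecules, by 0.8 kcal/mol: the two values count as about the same. Likewise, at B3LYP-D3(BJ)/def2-SVP, in electronic energy, the SMD (solvation model based on density) continuum model of toluene in place of the gas phase raises the barrier, counted from the separated molecules, by 1.1 kcal/mol.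

That leaves the end of the step. The ring closes with a reaction energy of -24.0 kcal/mol at ωB97M-V/def2-TZVP//B3LYP-D3(BJ)/def2-SVP in the gas phase, in electronic energy, between the minima at the two ends of the path. I also find a reaction energy of -23.5 kcal/mol at B3LYP-D3(BJ)/def2-SVP in the gas phase, in electronic energy, between the minima at the two ends of the path.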